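`CO[C:2](=[O:6])[N-:3][N+:4]#[C:1]COC(C)=O>>CO[c:2]1[o:6][c:1](COC(C)=O)[n:4][n:3]1`

`CO[C:2](=[O:6])[N-:3][N+:4]#[C:1]c1ccc(C(F)(F)F)cc1>>CO[c:2]1[o:6][c:1](-c2ccc(C(F)(F)F)cc2)[n:4][n:3]1`

The pair shown is made of two reactions of a single class: each time, from left to right as drawn, a ring closure of an N-acyl nitrile imine to a 1,3,4-oxadiazole.

The reacting chain is the same in both members: O6 double-bonded to C2, C2 single-bonded to N3, N3 single-bonded to N4, N4 triple-bonded to C1. The methoxy group hangs on C2. On the left-hand side this is an open chain with two formal charges, minus on N3 and plus on N4. On the right-hand side, the chain has closed up into a five-membered ring running C1, O6, C2, N3, N4 and back to C1, with both formal charges gone.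

Bond bookkeeping, once for both: C1-O6 is the new bond, and it is what closes the ring. Nothing is cut outright. C2-O6 drops to a single bond, N3-C2 rises to a double bond, and C1-N4 goes from triple to double in the drawn ring.

Now the one changed group, which sits on C1 on both sides. In the acetoxymethyl member, a methylene carbon is bonded to C1 and carries the acetoxy oxygen. In the 4-(trifluoromethyl)phenyl member, a benzene ring carbon is bonded to C1, and the trifluoromethyl group stands para to that carbon. So the group is attached directly to an atom whose bonds change. In the product, that atom is the ring carbon between O6 and N4.

A reaction energy is, for both members, the difference between the reactant and the product, each at its lowest located minimum, left-hand side subtracted from right-hand side; lower means more negative or less positive, and a lower member is named only where the two differ by more than 1.0 kcal/mol; neither the level nor the medium changes: each number is a reaction energy at B3LYP-D3(BJ)/def2-SVP in the gas phase; reactants and products keep the structures optimised at B3LYP-D3(BJ)/def2-SVP, where their harmonic frequencies are computed as well; in the free energies the temperature is 298.15 K and each molecule is an ideal gas at 1 atm.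

Taken in electronic energy, the reaction energy is -23.8 kcal/mol in the acetoxymethyl member's case and -24.8 kcal/mol in the 4-(trifluoromethyl)phenyl member's: a difference of 1.0 kcal/mol, too close to call.

The acetoxymethyl member's reaction energy in free energy amounts to -19.8 kcal/mol, the 4-(trifluoromethyl)phenyl member's to -21.0 kcal/mol: a difference of 1.2 kcal/mol, and the 4-(trifluoromethyl)phenyl member lies lower.

Run the 4-(trifluoromethyl)phenyl member's reaction forwards and the acetoxymethyl member's backwards, on paper: the energy of that exchange is the 4-(trifluoromethyl)phenyl member's reaction energy less the acetoxymethyl member's.

Between electronic energy and free energy the shifts in reaction energy are +4.0 kcal/mol for the acetoxymethyl member, +3.8 kcal/mol for the 4-(trifluoromethyl)phenyl member: the difference goes from -1.0 kcal/mol to -1.2 kcal/mol, a change of 0.2 kcal/mol.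

From 53 reactions of this class 56 pairs were formed and counted: a pair's difference changes by a median of 0.3 kcal/mol, against 3.7 kcal/mol for a reaction energy alone, both as sizes; in eight pairs out of ten the change is 0.7 kcal/mol or less; of 30 pairs with a lower member in electronic energy, that member is still the lower in free energy in 29, the other one in none, and the call is too close in 1; the pairs counted for the class include this pair.

On a further pair from this class, take the difference in free energy to be its value in electronic energy: within 0.7 kcal/mol of that value eight times out of ten; the lower member stays the lower in 29 of 30 pairs that can be ranked; a difference changes by 0.3 kcal/mol in the median, a reaction energy on its own shifts by 3.7 kcal/mol: at least twice as much; agreement between the two settings is counted; the accuracy of the harmonic treatment is a separate matter.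

The rule, applied to this pair, misses by 0.2 kcal/mol, within the 0.7 kcal/mol allowed; in electronic energy no lower member can be named, while in free energy the 4-(trifluoromethyl)phenyl member lies lower.

How often such an estimate holds was counted on some computed cases of the class; for further cases it may hold less often.

With the geometries unchanged, a better level, ωB97M-V/def2-TZVP, gives electronic reaction energies of -31.8 kcal/mol for the acetoxymethyl member and -34.9 kcal/mol for the 4-(trifluoromethyl)phenyl member. By those values the 4-(trifluoromethyl)phenyl member has the lower reaction energy.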